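`C[Si](C)(C)C[N+:5]([BH-:9](C)C)=[CH2:8]`

Nitrogen N5 carries a trimethylsilylmethyl group and is bonded to both B9 and C8, the latter by a double bond. C8 is a bare methylene end. B9 bears two methyl groups and the hydrogen H9. The formal charges are plus on N5 and minus on B9. The step is drawn as `C[Si](C)(C)C[N+:5]([BH-:9](C)C)=[CH2:8]>>C[Si](C)(C)C[N:5]([B:9](C)C)[CH3:8]`. As drawn, from left to right, this step is a hydride shift from boron to carbon in the Lewis adduct of a borane and an imine. The step starts from the Lewis adduct of the borane and the imine, and the B-N bond stays; this calculation treats that adduct alone, in the gas phase.

The drawing shows what must change. H9-C8 forms, B9-H9 breaks, and C8-N5 drops to a single bond. The product has a methyl group on N5 and no formal charges.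

From these structures the step should run downhill. The forecaster reasoned that the product would trade the carbon-nitrogen pi bond for a somewhat weaker boron-nitrogen pi bond. It reasoned that a carbon-hydrogen bond would replace a boron-hydrogen bond and that the charge separation would vanish. The forecaster judged the two methyl groups on boron to make the hydride donor slightly better. It judged the silicon-bearing group on nitrogen to be a spectator. For the barrier, the forecaster argued that hydride donation from the boron centre to the cationic carbon would be facile. It expected the short distance between atoms already held close to help. A cost should still arise from bending the angle at N5 and from partial loss of the carbon-nitrogen pi bond before the boron-nitrogen pi interaction is established.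

For the energies that follow, the level is ωB97M-V/def2-TZVP//B3LYP-D3(BJ)/def2-SVP in the gas phase and the energies are given in electronic energy, unless something else is named; a barrier is counted from the reactant at its lowest located minimum. The climb to the saddle point comes out as a barrier in electronic energy above the reactant at its lowest located minimum at ωB97M-V/def2-TZVP//B3LYP-D3(BJ)/def2-SVP in the gas phase that comes to 28.6 kcal/mol. The blind forecast of 18.0 kcal/mol for the barrier in electronic energy above the reactant at its lowest located minimum at ωB97M-V/def2-TZVP//B3LYP-D3(BJ)/def2-SVP in the gas phase came out 10.6 kcal/mol too low.

The same saddle point can be quoted in other kinds of energy. With the zero-point energy included, the calculation yields a barrier in electronic energy with zero-point energy above the reactant at its lowest located minimum at ωB97M-V/def2-TZVP//B3LYP-D3(BJ)/def2-SVP in the gas phase that comes to 26.8 kcal/mol. The enthalpy gives a barrier in enthalpy above the reactant at its lowest located minimum at ωB97M-V/def2-TZVP//B3LYP-D3(BJ)/def2-SVP in the gas phase that comes to 26.8 kcal/mol.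

The free energy of activation is the difference in free energy between the saddle point and the reactant, the quantity that enters transition state theory. The harmonic treatment gives a barrier in free energy (harmonic, 1 atm) above the reactant at its lowest located minimum at ωB97M-V/def2-TZVP//B3LYP-D3(BJ)/def2-SVP in the gas phase that comes to 27.4 kcal/mol. Treating the low modes after Grimme yields a barrier in free energy (low modes after Grimme, 1 atm) above the reactant at its lowest located minimum at ωB97M-V/def2-TZVP//B3LYP-D3(BJ)/def2-SVP in the gas phase that comes to 27.1 kcal/mol. With the other standard state, the harmonic treatment comes to a barrier in free energy (harmonic, 1 M) above the reactant at its lowest located minimum at ωB97M-V/def2-TZVP//B3LYP-D3(BJ)/def2-SVP in the gas phase that comes to 27.4 kcal/mol. The low-mode treatment at that standard state stands at a barrier in free energy (low modes after Grimme, 1 M) above the reactant at its lowest located minimum at ωB97M-V/def2-TZVP//B3LYP-D3(BJ)/def2-SVP in the gas phase that comes to 27.1 kcal/mol.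

The step leads on to the aminoborane product `CB(C)N(C)C[Si](C)(C)C`. The path ends with a -33.8 kcal/mol reaction energy in electronic energy between the minima at the two ends of the path at ωB97M-V/def2-TZVP//B3LYP-D3(BJ)/def2-SVP in the gas phase. The geometry method itself has a -34.0 kcal/mol reaction energy in electronic energy between the minima at the two ends of the path at B3LYP-D3(BJ)/def2-SVP in the gas phase. The step also shows a -31.5 kcal/mol reaction energy in electronic energy between the separate, relaxed molecules of the two sides at ωB97M-V/def2-TZVP//B3LYP-D3(BJ)/def2-SVP in the gas phase. The blind forecast of -35.0 kcal/mol for the reaction energy in electronic energy between the separate, relaxed molecules of the two sides at ωB97M-V/def2-TZVP//B3LYP-D3(BJ)/def2-SVP in the gas phase came out 3.5 kcal/mol too low.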